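Two bonds have to be made in `COCc1ccc([C:5]#[N+:3][S-:6])cc1.C[CH:2]=[CH2:9]>>COCc1ccc([C:5]2=[N:3][S:6][C@H:2](C)[CH2:9]2)cc1`, namely C5-C9 and S6-C2. The step drawn here, read from left to right, is a 1,3-dipolar cycloaddition of a nitrile sulfide to an alkene.

Take nothing on trust beyond the drawing, and read the drawing atom by atom. In `COCc1ccc([C:5]#[N+:3][S-:6])cc1`, C5 carries a benzene ring, and that ring bears a methoxymethyl group at the position opposite. C5 is joined to N3, and N3 is joined to S6. The formal charges are positive on N3 and negative on S6. In `[CH2:9]=[CH:2]C`, C2 carries the methyl group and C9 is the methylene end.

Which alkene carbon meets which atom? That much is drawn: C9 is to bond to C5, and C2 is to bond to S6. Nothing is drawn as lost outright: C5-N3 goes from triple to double, and C9-C2 drops to a single bond. The product holds a ring of five atoms. Walking round it gives C5, N3, S6, C2, C9 and back to C5, with C5-N3 as the one double bond of the ring. The formal charges of the left side are gone from this ring, and C2 is a stereocentre as drawn.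

Energies and bond orders have to come from the calculation, and their terms come first. The level is B3LYP-D3(BJ)/def2-SVP in the gas phase and the energies are given in electronic energy, unless something else is named; a barrier is counted from the complex of the two partners. By bond order is meant the Wiberg bond order in the IAO basis.

Take C5-C9 and S6-C2 on the climb: how long are they, and at what energy? 26% into the stretch of the path in which the bonds change, the electronic energy at B3LYP-D3(BJ)/def2-SVP in the gas phase stands at 10.8 kcal/mol above the complex of the two partners; C5-C9 is 2.38 Å long (bond order 0.18), S6-C2 is 2.88 Å long (0.15).

Where, then, does the transition state lie? The transition state comes at 35% of the stretch of the path in which the bonds change. Judged by how far the bond changes have come, the transition state is early. The path runs in one stage.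

How high is that saddle point? For its height the calculation gives a barrier of 11.5 kcal/mol in electronic energy above the complex of the two partners at B3LYP-D3(BJ)/def2-SVP in the gas phase. Beside it stands a barrier of 14.7 kcal/mol in electronic energy above the complex of the two partners at ωB97M-V/def2-TZVP//B3LYP-D3(BJ)/def2-SVP in the gas phase.

A sceptic now returns to the two labelled contacts. What has become of C5-C9 and S6-C2 at the far edge of the stretch? 100% into the stretch of the path in which the bonds change, the electronic energy at B3LYP-D3(BJ)/def2-SVP in the gas phase stands at 30.2 kcal/mol below the complex of the two partners; C5-C9 is 1.55 Å long (bond order 0.97), S6-C2 is 2.10 Å long (0.86). At 100% of that stretch the path is not yet at its end: the energy there lies 8.1 kcal/mol above the minimum at the product end of the path. For the step as drawn, the calculation finds a reaction energy in electronic energy between the minima at the two ends of the path at B3LYP-D3(BJ)/def2-SVP in the gas phase that comes to -38.3 kcal/mol. This step's reaction energy is better taken from ωB97M-V/def2-TZVP, which on the same geometries gives -47.3 kcal/mol.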